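`Fc1c(F)c(F)c([N:2]=[N+:7]=[N-:5])c(F)c1F.O=C1C[C:9](=[CH2:1])C(=O)O1`

Two bonds have to be made, N2-C1 and N5-C9, in `Fc1c(F)c(F)c([N:2]=[N+:7]=[N-:5])c(F)c1F.O=C1C[C:9](=[CH2:1])C(=O)O1>>O=C1C[C@:9]2(C(=O)O1)[N:5]=[N:7][N:2](c1c(F)c(F)c(F)c(F)c1F)[CH2:1]2`. No atom leaves either molecule; N2-N7 drops to a single bond, and C1-C9 drops to a single bond. As drawn, from left to right, this step is a 1,3-dipolar cycloaddition of an azide to an alkene. In the product C9 belongs to two rings, each of five atoms.

What has to be known before any energy can be trusted? First, where the structures come from: the saddle point and the minima on both sides were optimised at B3LYP-D3(BJ)/def2-SVP in gas phase, and every other level here is a single point on those structures. At the saddle point the reacting atoms form a ring of five atoms. Two questions stay open: how high is the barrier, and how far does that number differ from one level to another?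

Unless something else is named, barriers are counted from the separated molecules and given in electronic energy, in the gas phase, at B3LYP-D3(BJ)/def2-SVP. What does it cost to reach the saddle point? The calculation arrives at a barrier of 9.5 kcal/mol above the separated molecules, in electronic energy at B3LYP-D3(BJ)/def2-SVP in the gas phase. And the product side? There stands a -23.3 kcal/mol reaction energy between the separate, relaxed molecules of the two sides, in electronic energy at B3LYP-D3(BJ)/def2-SVP in the gas phase.

Are those figures tied to their level? Take the basis sets one after another, keeping the functional. The first single point brings a barrier of 8.6 kcal/mol above the separated molecules, in electronic energy at B3LYP-D3(BJ)/6-31G(d)//B3LYP-D3(BJ)/def2-SVP in the gas phase. Its counterpart for the whole reaction is a -24.5 kcal/mol reaction energy between the separate, relaxed molecules of the two sides, in electronic energy at B3LYP-D3(BJ)/6-31G(d)//B3LYP-D3(BJ)/def2-SVP in the gas phase. How large is the shift? In electronic energy in the gas phase, the change from B3LYP-D3(BJ)/def2-SVP to B3LYP-D3(BJ)/6-31G(d)//B3LYP-D3(BJ)/def2-SVP moves the barrier, counted from the separated molecules, by 0.9 kcal/mol: the two values count as about the same.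

The next basis set yields a barrier of 13.9 kcal/mol above the separated molecules, in electronic energy at B3LYP-D3(BJ)/def2-TZVP//B3LYP-D3(BJ)/def2-SVP in the gas phase. The whole reaction then comes to a -16.5 kcal/mol reaction energy between the separate, relaxed molecules of the two sides, in electronic energy at B3LYP-D3(BJ)/def2-TZVP//B3LYP-D3(BJ)/def2-SVP in the gas phase. And the shift? In electronic energy in the gas phase, the change from B3LYP-D3(BJ)/def2-SVP to B3LYP-D3(BJ)/def2-TZVP//B3LYP-D3(BJ)/def2-SVP raises the barrier, counted from the separated molecules, by 4.4 kcal/mol.

What happens under another functional, on the first of those basis sets? The calculation now has a barrier of 13.2 kcal/mol above the separated molecules, in electronic energy at M06-2X/6-31G(d)//B3LYP-D3(BJ)/def2-SVP in the gas phase. Beside it stands a -29.6 kcal/mol reaction energy between the separate, relaxed molecules of the two sides, in electronic energy at M06-2X/6-31G(d)//B3LYP-D3(BJ)/def2-SVP in the gas phase. The shift still has to be checked: in electronic energy in the gas phase, the change from B3LYP-D3(BJ)/def2-SVP to M06-2X/6-31G(d)//B3LYP-D3(BJ)/def2-SVP raises the barrier, counted from the separated molecules, by 3.7 kcal/mol.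

The same question goes to a further functional on the second basis set. Here the saddle point comes out with a barrier of 12.8 kcal/mol above the separated molecules, in electronic energy at PBE0-D3(BJ)/def2-TZVP//B3LYP-D3(BJ)/def2-SVP in the gas phase. For the whole reaction there is a -25.6 kcal/mol reaction energy between the separate, relaxed molecules of the two sides, in electronic energy at PBE0-D3(BJ)/def2-TZVP//B3LYP-D3(BJ)/def2-SVP in the gas phase. Once more, what is the shift? In electronic energy in the gas phase, the change from B3LYP-D3(BJ)/def2-SVP to PBE0-D3(BJ)/def2-TZVP//B3LYP-D3(BJ)/def2-SVP raises the barrier, counted from the separated molecules, by 3.3 kcal/mol.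

One level remains, with a basis set of its own. It delivers a barrier of 14.8 kcal/mol above the separated molecules, in electronic energy at ωB97X-D/6-311+G(d,p)//B3LYP-D3(BJ)/def2-SVP in the gas phase. Its figure for the whole reaction is a -27.1 kcal/mol reaction energy between the separate, relaxed molecules of the two sides, in electronic energy at ωB97X-D/6-311+G(d,p)//B3LYP-D3(BJ)/def2-SVP in the gas phase. The final check is the shift: in electronic energy in the gas phase, the change from B3LYP-D3(BJ)/def2-SVP to ωB97X-D/6-311+G(d,p)//B3LYP-D3(BJ)/def2-SVP raises the barrier, counted from the separated molecules, by 5.3 kcal/mol.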